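As drawn in `COc1ccc([N+:1]([CH-:4][CH:8]=[CH2:2])=[CH2:9])cc1>>COc1ccc([N:1]2[CH:4]=[CH:8][CH2:2][CH2:9]2)cc1`, the reactant has a phenyl ring on N1, and that ring carries a methoxy group para to the nitrogen. N1 bears a formal positive charge and has two further neighbours, both carbons. One is C9, an unsubstituted methylene end joined to N1 by a double bond. The other is C4, a CH carbon with a formal negative charge, joined to N1 by a single bond. C4 carries a vinyl group as its sole substituent: C8 is the inner CH of that group and C2 its terminal methylene. The two ends of the chain C9, N1, C4, C8, C2 are methylene carbons. In the reaction C9-C2 forms and joins these ends; N1-C9 drops to a single bond, C8-C2 drops to a single bond, and C4-C8 rises to a double bond. The new ring has five atoms, four carbons and one nitrogen, and the product carries no formal charges. In it C9 and C2 are neighbouring methylene groups, C4 and C8 are the two CH carbons of the double bond, and N1 has three single bonds.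

Of this reaction's class 35 reactions are computed by us and summarised on a card (the numbers of one class's reactions, counted together); each is, as drawn, a 1,5-electrocyclisation of a C-vinyl azomethine ylide; they all start from an azomethine ylide with a CH2 end, a vinyl group as the only group on its other carbon and a carbon group other than methyl on nitrogen. A barrier counts from the minimum at the reactant end of the path; all energies are electronic, at ωB97M-V/def2-TZVP//B3LYP-D3(BJ)/def2-SVP in the gas phase. With 8.1 kcal/mol as their median, eight of ten of the card's barriers fall between 7.6 kcal/mol and 9.4 kcal/mol. The card checks itself: one member is left out and estimated by the median of the rest, and so each in turn; the mean miss is 0.8 kcal/mol, and 89% of the members are met within two kcal/mol. The card's estimate for this reaction, made without it, comes to 8.1 kcal/mol. For this reaction the calculation gives a barrier of 8.4 kcal/mol. That lies inside the span of the card's middle eight tenths. The estimate came out 0.3 kcal/mol too low, a miss smaller than the card's mean error of 0.8 kcal/mol. At the saddle point, eight of ten of the card's reactions show C9-C2 at 2.46 Å to 2.52 Å; estimate 2.49 Å, calculation 2.47 Å.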